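In `CC1(C)[C@@H](C=O)[C@@H:5]2[C:2](=O)[O:1][C@H:7]1[CH:8]=[CH:3]2>>O=[C:2]=[O:1].CC1(C)[C@@H](C=O)[CH:5]=[CH:3][CH:8]=[CH:7]1`, the bonds to be broken are C5-C2 and C7-O1, and no bond is made between atoms that were apart. As drawn, from left to right, this step is a retro-Diels-Alder loss of carbon dioxide from the bicyclic adduct of a 2-pyrone and an alkene. The reactant is a bicyclic lactone with C5 and C7 as its bridgeheads, each bearing one hydrogen, and three bridges of two atoms each run between them. The ester bridge joins C5 to C2, C2 to O1 and O1 to C7, and C2 also carries the carbonyl oxygen. The alkene bridge joins C5 to C3 and C7 to C8, with the double bond between C3 and C8. In the saturated bridge, the carbon bonded to C5 bears the aldehyde group and the carbon bonded to C7 bears two methyl groups. Cleavage of C5-C2 and C7-O1 releases C2 with both its oxygens as carbon dioxide, where O1-C2 rises to a double bond. In the ring left behind, C5-C3 and C8-C7 each rise to a double bond, and C3-C8 drops to a single bond. This second product, `CC1(C)[CH:7]=[CH:8][CH:3]=[CH:5][C@@H]1C=O`, is a six-membered carbocycle with a conjugated diene running from C5 to C7. All barriers rest on electronic energies from B3LYP-D3(BJ)/def2-SVP; as its zero a barrier has the reactant at its lowest located minimum; the structures are the gas-phase ones throughout, and a solvent model is laid on them in single-point calculations. From a conductor-like polarizable continuum model of acetonitrile to the SMD (solvation model based on density) continuum model of acetonitrile this step's barrier goes from 32.1 kcal/mol to 32.3 kcal/mol: a change of +0.2 kcal/mol. Taking the 400 counted steps of the class together, this change of model moves the barrier by +0.3 kcal/mol in the median; +0.1 kcal/mol to +0.4 kcal/mol covers eight of ten steps; this step belongs to those counted and lies within that span. Where a further step of this class comes in, add 0.3 kcal/mol to the value in the conductor-like model of acetonitrile, and the result estimates that step's barrier in the SMD model of acetonitrile; the margin on that is 0.2 kcal/mol, the farthest that the span runs from its median; the margin takes up the spread of the shift: how near a continuum model comes to a real solvent is another matter; more than half of the median shift is margin here (0.2 kcal/mol of 0.3 kcal/mol): the direction carries to a further step, the size much less so. Carried out on this step, the rule gives 32.1 kcal/mol plus 0.3 kcal/mol, that is 32.4 kcal/mol; the calculation in the SMD model of acetonitrile gives 32.3 kcal/mol, so that 0.1 kcal/mol lies between the two, inside the margin; without the 0.3 kcal/mol of the rule the gap is 0.2 kcal/mol.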